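I read the drawing before anything else: `CC/[C:3](C)=[S+:4]/[O-:8].c1coc([C:7]#[CH:9])n1>>CC[C@:3]1(C)[S:4][O:8][C:7](c2ncco2)=[CH:9]1`. C3 carries a methyl group and an ethyl group. C3 is doubly bonded to S4, and S4 carries O8, with a positive charge drawn on S4 and a negative charge on O8. C7 carries an oxazole ring, joined at the ring carbon between oxygen and nitrogen. C9 is the terminal carbon, with one hydrogen. C3-C9 and O8-C7 are the new bonds. C3-S4 drops to a single bond, and the triple bond C9-C7 becomes a double bond. The product is a five-membered ring holding C3, S4, O8, C7 and C9.

The step drawn here, read from left to right, is a 1,3-dipolar cycloaddition of a sulfine (a thiocarbonyl oxide) to an alkyne.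

What height comes to mind? The forecaster reasoned that the weak carbon-sulfur pi bond should give way easily. It thought the alkyne would react somewhat reluctantly. It expected the two alkyl groups on C3 to add cost as that carbon pyramidalised.

What about the overall energy? The forecaster reasoned that the step would trade a triple bond for a double bond and two new sigma bonds. It thought a weak carbon-sulfur pi bond and the dipolar character would be all that was lost. It expected the product's weak sulfur-oxygen single bond and the quaternary centre to temper the release of energy.

Now I need a convention. Energies are given in electronic energy at ωB97M-V/def2-TZVP//B3LYP-D3(BJ)/def2-SVP in the gas phase, unless something else is named, and a barrier is counted from the separated molecules. The calculation gives a 23.2 kcal/mol barrier in electronic energy above the separated molecules at ωB97M-V/def2-TZVP//B3LYP-D3(BJ)/def2-SVP in the gas phase. The blind forecast of 18.0 kcal/mol for the barrier in electronic energy above the separated molecules at ωB97M-V/def2-TZVP//B3LYP-D3(BJ)/def2-SVP in the gas phase lies 5.2 kcal/mol under the calculated value.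

I move through the kinds of energy one at a time. Zero-point energy comes first, and I get a 23.9 kcal/mol barrier in electronic energy with zero-point energy above the separated molecules at ωB97M-V/def2-TZVP//B3LYP-D3(BJ)/def2-SVP in the gas phase. The next stop is a 23.5 kcal/mol barrier in enthalpy above the separated molecules at ωB97M-V/def2-TZVP//B3LYP-D3(BJ)/def2-SVP in the gas phase. Free energy is the next question. The harmonic treatment yields a 36.6 kcal/mol barrier in free energy (harmonic, 1 atm) above the separated molecules at ωB97M-V/def2-TZVP//B3LYP-D3(BJ)/def2-SVP in the gas phase. Grimme's handling of the low modes yields a 37.6 kcal/mol barrier in free energy (low modes after Grimme, 1 atm) above the separated molecules at ωB97M-V/def2-TZVP//B3LYP-D3(BJ)/def2-SVP in the gas phase.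

For dissolved molecules the standard state of a free energy is a fixed molar concentration of each species, in place of a fixed pressure. On that footing, the harmonic treatment gives a 34.7 kcal/mol barrier in free energy (harmonic, 1 M) above the separated molecules at ωB97M-V/def2-TZVP//B3LYP-D3(BJ)/def2-SVP in the gas phase. With Grimme's low modes I have a 35.7 kcal/mol barrier in free energy (low modes after Grimme, 1 M) above the separated molecules at ωB97M-V/def2-TZVP//B3LYP-D3(BJ)/def2-SVP in the gas phase.

Now the zero. So far I have counted from the separated molecules. The second starting point gives a 28.8 kcal/mol barrier in electronic energy above the complex of the two partners at ωB97M-V/def2-TZVP//B3LYP-D3(BJ)/def2-SVP in the gas phase. The free-energy counterpart is a 30.1 kcal/mol barrier in free energy (low modes after Grimme, 1 M) above the complex of the two partners at ωB97M-V/def2-TZVP//B3LYP-D3(BJ)/def2-SVP in the gas phase.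

The geometry level keeps its own account of the gap between the two zeros. Counted from the complex of the two partners the barrier in electronic energy at B3LYP-D3(BJ)/def2-SVP in the gas phase is 9.0 kcal/mol higher than counted from the separated molecules. Keep basis-set superposition in mind: with a double-zeta basis, partners that sit close use each other's basis functions, so the complex and the saddle point both come out a few kcal/mol too low relative to the separated molecules.

Where does the step lead? I find a reaction energy in electronic energy between the minima at the two ends of the path at ωB97M-V/def2-TZVP//B3LYP-D3(BJ)/def2-SVP in the gas phase that comes to -45.7 kcal/mol. The geometry level has a reaction energy in electronic energy between the minima at the two ends of the path at B3LYP-D3(BJ)/def2-SVP in the gas phase that comes to -53.0 kcal/mol. I also note a reaction energy in electronic energy between the separate, relaxed molecules of the two sides at ωB97M-V/def2-TZVP//B3LYP-D3(BJ)/def2-SVP in the gas phase that comes to -51.2 kcal/mol. For the energy of the whole step, the blind forecast of -36.0 kcal/mol for the reaction energy in electronic energy between the separate, relaxed molecules of the two sides at ωB97M-V/def2-TZVP//B3LYP-D3(BJ)/def2-SVP in the gas phase lies 15.2 kcal/mol over the calculated value.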